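Two bonds have to be made in `N#CC[N:2]=[N+:5]=[N-:3].C[C:1]#[C:7]c1ccccc1F>>C[c:1]1[n:3][n:5][n:2](CC#N)[c:7]1-c1ccccc1F`: N2-C7 and N3-C1. No bond is drawn as breaking. N2 carries the cyanomethyl group, N3 is the terminal nitrogen of the azide chain, and N5 stands between them. C1 bears the methyl group and C7 the fluorophenyl group, and the two carbons are joined by a triple bond. In the product, C1, N3, N5, N2 and C7 make up a five-membered ring, with N2 still bearing the cyanomethyl group.

The step drawn here, read from left to right, is a 1,3-dipolar cycloaddition of an azide to an alkyne.

At which level were the structures found? The saddle point and the minima on both sides were optimised at B3LYP-D3(BJ)/def2-SVP, and every other level here is a single point on those geometries. Two questions stay open: how high is the barrier at each level, and how far does each value lie from that of the optimisation?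

Start with the barrier at the level of the optimisation. What follows is electronic energy at B3LYP-D3(BJ)/def2-SVP in the gas phase, with each barrier counted from the separated molecules, wherever nothing else is named. For this saddle point the calculation arrives at a 12.8 kcal/mol barrier at B3LYP-D3(BJ)/def2-SVP in the gas phase, in electronic energy, above the separated molecules.

What do the other levels give for the same saddle point? A second functional on the same basis set yields a 13.1 kcal/mol barrier at PBE0-D3(BJ)/def2-SVP//B3LYP-D3(BJ)/def2-SVP in the gas phase, in electronic energy, above the separated molecules. Two other levels share one functional and differ in basis set. One of them returns an 18.3 kcal/mol barrier at M06-2X/6-311+G(d,p)//B3LYP-D3(BJ)/def2-SVP in the gas phase, in electronic energy, above the separated molecules. The other returns a 21.8 kcal/mol barrier at M06-2X/def2-TZVP//B3LYP-D3(BJ)/def2-SVP in the gas phase, in electronic energy, above the separated molecules. The remaining level assigns the saddle point an 18.5 kcal/mol barrier at ωB97M-V/def2-TZVP//B3LYP-D3(BJ)/def2-SVP in the gas phase, in electronic energy, above the separated molecules.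

What about the step as a whole, from the separate molecules to the product? The level of the optimisation has a -73.3 kcal/mol reaction energy at B3LYP-D3(BJ)/def2-SVP in the gas phase, in electronic energy, between the separate, relaxed molecules of the two sides. In the same order, the single points begin with a -81.9 kcal/mol reaction energy at PBE0-D3(BJ)/def2-SVP//B3LYP-D3(BJ)/def2-SVP in the gas phase, in electronic energy, between the separate, relaxed molecules of the two sides. The pair with the shared functional has a -72.7 kcal/mol reaction energy at M06-2X/6-311+G(d,p)//B3LYP-D3(BJ)/def2-SVP in the gas phase, in electronic energy, between the separate, relaxed molecules of the two sides, and then a -68.8 kcal/mol reaction energy at M06-2X/def2-TZVP//B3LYP-D3(BJ)/def2-SVP in the gas phase, in electronic energy, between the separate, relaxed molecules of the two sides. The series closes with a -73.4 kcal/mol reaction energy at ωB97M-V/def2-TZVP//B3LYP-D3(BJ)/def2-SVP in the gas phase, in electronic energy, between the separate, relaxed molecules of the two sides.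

How far, then, does each barrier stand from the one at the level of the optimisation? Beginning once more with the shared basis set, from B3LYP-D3(BJ)/def2-SVP to PBE0-D3(BJ)/def2-SVP//B3LYP-D3(BJ)/def2-SVP the barrier, counted from the separated molecules, moves by 0.3 kcal/mol: the two values count as about the same; both barriers are in electronic energy in the gas phase. For the first of the pair with the shared functional, from B3LYP-D3(BJ)/def2-SVP to M06-2X/6-311+G(d,p)//B3LYP-D3(BJ)/def2-SVP the barrier, counted from the separated molecules, rises by 5.5 kcal/mol; both barriers are in electronic energy in the gas phase. For the second of that pair, from B3LYP-D3(BJ)/def2-SVP to M06-2X/def2-TZVP//B3LYP-D3(BJ)/def2-SVP the barrier, counted from the separated molecules, rises by 9.0 kcal/mol; both barriers are in electronic energy in the gas phase. For the remaining level, from B3LYP-D3(BJ)/def2-SVP to ωB97M-V/def2-TZVP//B3LYP-D3(BJ)/def2-SVP the barrier, counted from the separated molecules, rises by 5.7 kcal/mol; both barriers are in electronic energy in the gas phase.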